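Notes to self on this cycloaddition. Start from the drawing. The diene `[CH2:4]=[CH:3][C:2](=[CH2:5])C(F)(F)F` carries a trifluoromethyl group on C2; C3 has only a hydrogen, and C4 and C5 are the two methylene ends. The alkene `C/[CH:9]=[CH:6]/C#N` has a methyl group on C9 and a cyano group on C6, on opposite sides of the double bond. With labels the whole thing is `FC(F)(F)[C:2]([CH:3]=[CH2:4])=[CH2:5].C/[CH:9]=[CH:6]/C#N>>C[C@H:9]1[CH2:4][CH:3]=[C:2](C(F)(F)F)[CH2:5][C@@H:6]1C#N`.

Reading the bonds off: C4-C9 forms and C5-C6 forms. C4-C3 drops to a single bond, C2-C5 drops to a single bond, C9-C6 drops to a single bond, and C3-C2 rises to a double bond. The product `C[C@H]1CC=C(C(F)(F)F)C[C@@H]1C#N` is a cyclohexene with the trifluoromethyl group on its double bond and the methyl and cyano groups on neighbouring ring carbons. At the saddle point the reacting atoms form a ring of six atoms, and the approach is endo.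

The saddle point and the minima on both sides were optimised at one level only; every other level below is a single point on those geometries. Convention for these notes: energies are given in electronic energy at B3LYP-D3(BJ)/def2-SVP in the gas phase, unless something else is named, and a barrier is counted from the separated molecules.

How high is the barrier at the geometry's own level? The optimised structures give a 15.1 kcal/mol barrier in electronic energy above the separated molecules at B3LYP-D3(BJ)/def2-SVP in the gas phase. And how much energy is set free? Here the answer is a -46.6 kcal/mol reaction energy in electronic energy between the separate, relaxed molecules of the two sides at B3LYP-D3(BJ)/def2-SVP in the gas phase.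

What does the same step look like with the dispersion term left out? That single point yields a 25.3 kcal/mol barrier in electronic energy above the separated molecules at B3LYP/def2-SVP//B3LYP-D3(BJ)/def2-SVP in the gas phase. Put as a shift, at B3LYP-D3(BJ)/def2-SVP, in electronic energy, the D3(BJ) dispersion term lowers the barrier, counted from the separated molecules, by 10.2 kcal/mol.

Next, keep the name and change the basis set. This gives an 18.7 kcal/mol barrier in electronic energy above the separated molecules at B3LYP-D3(BJ)/def2-TZVP//B3LYP-D3(BJ)/def2-SVP in the gas phase. As a shift, going from B3LYP-D3(BJ)/def2-SVP to B3LYP-D3(BJ)/def2-TZVP//B3LYP-D3(BJ)/def2-SVP, in electronic energy in the gas phase, raises the barrier, counted from the separated molecules, by 3.6 kcal/mol.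

Then the two levels of the next family. I get a 13.4 kcal/mol barrier in electronic energy above the separated molecules at PBE0-D3(BJ)/def2-SVP//B3LYP-D3(BJ)/def2-SVP in the gas phase, and going from B3LYP-D3(BJ)/def2-SVP to PBE0-D3(BJ)/def2-SVP//B3LYP-D3(BJ)/def2-SVP, in electronic energy in the gas phase, lowers the barrier, counted from the separated molecules, by 1.7 kcal/mol. With the other basis set, going from B3LYP-D3(BJ)/def2-SVP to PBE0-D3(BJ)/def2-TZVP//B3LYP-D3(BJ)/def2-SVP, in electronic energy in the gas phase, moves the barrier, counted from the separated molecules, by 0.8 kcal/mol, which counts as about the same.

What about the remaining level? For it, going from B3LYP-D3(BJ)/def2-SVP to ωB97X-D/def2-TZVP//B3LYP-D3(BJ)/def2-SVP, in electronic energy in the gas phase, raises the barrier, counted from the separated molecules, by 7.1 kcal/mol.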